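`C[Se@@:8]([CH2:7][C:9](C(F)(F)C(F)(F)F)=[CH2:5])=[O:2]`

The ring of reacting atoms at the saddle point has five members, O2, Se8, C7, C9 and C5, labelled in the reaction as drawn: `C[Se@@:8]([CH2:7][C:9](C(F)(F)C(F)(F)F)=[CH2:5])=[O:2]>>C[Se:8][O:2][CH2:5][C:9](C(F)(F)C(F)(F)F)=[CH2:7]`. The step drawn here, read from left to right, is a [2,3]-sigmatropic rearrangement of an allylic sulfoxide or selenoxide (the Mislow-Evans type). The reactant is an open-chain selenoxide. Se8 bears a methyl group, the oxygen O2 through a bond drawn double, and the methylene carbon C7, and the drawing gives this selenium a defined configuration. C7 carries two hydrogens and is joined by a single bond to C9. C9 carries no hydrogen: it is bonded to C7, to the terminal methylene carbon C5 through a drawn double bond, and to a pentafluoroethyl group. That group is attached through a carbon with two fluorines, which in turn bears a trifluoromethyl group. C5 carries two hydrogens and is linked to O2 through the chain C9, C7 and Se8; the closing contact of the ring is the one between these two atoms. Between the two drawn structures, the bond C5-O2 forms and the bond C7-Se8 breaks. C9-C7 rises to a double bond, C5-C9 drops to a single bond, and Se8-O2 drops to a single bond. The methyl group stays on Se8 and the pentafluoroethyl group stays on C9. New in the product is an oxygen bridge: O2 now joins Se8 to the methylene carbon C5, the selenium bears the methyl group and O2 and has lost its drawn configuration, and C7 is the terminal methylene carbon of the alkene.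

B3LYP-D3(BJ)/def2-SVP, gas phase, for energies, geometries and harmonic frequencies alike; in this class one molecule passes through the saddle point, and both barriers count from the reactant at its lowest located minimum. Vibrations keep half a quantum each even at absolute zero: the zero-point energy; its change on the way to the saddle point goes into the barrier. In electronic energy 7.2 kcal/mol, with zero-point energy 6.9 kcal/mol: this reaction's correction comes to -0.3 kcal/mol. 114 reactions of the class are counted: their median correction is -0.7 kcal/mol, and four of five run from -1.0 kcal/mol to -0.5 kcal/mol. A margin of 0.3 kcal/mol around the electronic barrier less 0.7 kcal/mol took in at least four in five of these reactions: keep it for a further reaction. For this reaction the median correction gives 6.5 kcal/mol, the computed barrier 6.9 kcal/mol: a gap of 0.4 kcal/mol, outside the margin.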